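Notes to self: start with the groups at the reacting atoms in `Clc1cccc([C:3]#[N+:4][O-:2])c1.CS[CH:6]=[CH2:1]>>CS[C@H:6]1[O:2][N:4]=[C:3](c2cccc(Cl)c2)[CH2:1]1`.

As drawn, from left to right, this step is a 1,3-dipolar cycloaddition of a nitrile oxide to an alkene.

In the nitrile oxide `[O-:2][N+:4]#[C:3]c1cccc(Cl)c1`, C3 carries an aryl ring, and that ring has a chlorine at the meta position. N4 is the formally positive centre, joined to C3 by a triple bond and to O2, which carries the formal negative charge. O2 is terminal and bears no other group. The alkene `[CH2:1]=[CH:6]SC` is methyl vinyl sulfide. Its C6 is the internal alkene carbon, with one hydrogen and a methylthio group, so sulfur sits directly on a reacting atom. Its C1 is the terminal methylene end, with two hydrogens and no other substituent.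

The pairing is C3 with C1 and O2 with C6. C3-C1 forms as a new carbon-carbon bond, and O2-C6 forms as a new carbon-oxygen bond. Those are the two bonds that form, and none breaks. C3-N4 drops to a double bond, and C1-C6 drops to a single bond. O2-N4 is drawn as a single bond on both sides, and the formal charges on N4 and O2 are gone in the product. At the saddle point the reacting atoms form a ring of five atoms.

New in the product `CS[C@@H:6]1[CH2:1][C:3](c2cccc(Cl)c2)=[N:4][O:2]1` is a five-membered ring closed through C3-C1 and O2-C6. C6 now bears O2 beside its sulfur and hydrogen and is a stereocentre, C1 is a ring methylene, and the aryl ring stays on C3.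

The geometries come from B3LYP-D3(BJ)/def2-SVP; the barriers, electronic energies in the gas phase, count from the separated molecules. This step's barrier is 5.1 kcal/mol at B3LYP-D3(BJ)/def2-SVP and 10.8 kcal/mol at ωB97M-V/def2-TZVP: it moves by +5.7 kcal/mol. Over 1,453 steps of the class, computed alike, that change has a median of +4.9 kcal/mol; its middle eight tenths run from +3.8 kcal/mol to +5.7 kcal/mol: this step lies at the upper edge of that span. In eight of ten or more of these steps the class's median, added to the barrier at B3LYP-D3(BJ)/def2-SVP, gave the barrier at ωB97M-V/def2-TZVP to within 1.1 kcal/mol: on a next step of the class computed alike allow for that much. This step's own sum, 10.0 kcal/mol, misses its barrier at ωB97M-V/def2-TZVP by 0.8 kcal/mol: within the allowance.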